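`O=[C:5]1[CH:3]=[C:6](C(F)(F)F)[C@H:7]1Oc1ccccc1`

The bonds to be made and broken lie among C5, C3, C6 and C7 in `O=[C:5]1[CH:3]=[C:6](C(F)(F)F)[C@H:7]1Oc1ccccc1>>O=[C:5]=[CH:3]/[C:6](C(F)(F)F)=[CH:7]\Oc1ccccc1`. As drawn, from left to right, this step is an electrocyclic ring opening of a cyclobutenone to a vinylketene. The reactant is a four-membered carbon ring with the atoms in the order C5, C3, C6, C7. C5 is a carbonyl carbon, joined to its oxygen by a double bond, and C3 and C6 share the double bond of the ring. C3 carries one hydrogen, and C6 carries the trifluoromethyl group. C7 is the stereocentre of the reactant: it carries one hydrogen and a phenoxy group, whose oxygen links it to a phenyl ring. The single bond that breaks is C5-C7, between the carbonyl carbon and the carbon that bears the phenoxy group. C5-C3 rises to a double bond, and C6-C7 rises to a double bond. C3-C6 drops to a single bond. The product is an open chain with no ring among its four labelled carbons. C5 is now the central carbon of a ketene, with a double bond to oxygen on one side and a double bond to C3 on the other. C7 has three neighbours in the product, the hydrogen, the phenoxy oxygen and C6, and it is no stereocentre there; the drawing gives the C6-C7 double bond a fixed configuration. The barriers told here are electronic energies, all at B3LYP-D3(BJ)/def2-SVP; barriers are heights above the reactant at its lowest located minimum; the geometries are those optimised in the gas phase, and a solvent model enters by single-point energies on them. For this step a barrier of 32.0 kcal/mol in the gas phase stands beside one of 33.6 kcal/mol in a conductor-like polarizable continuum model of acetonitrile, and the shift is +1.6 kcal/mol. Across the 919 steps counted in this class, the shifts centre on a median of +1.4 kcal/mol, with eight of ten inside +0.4 kcal/mol to +2.1 kcal/mol; this step is one of the counted; it lies within that span. Should a further step of the class come up, the class's rule gives that step's barrier in the conductor-like model of acetonitrile as the one in the gas phase plus 1.4 kcal/mol; the margin on that is 1.0 kcal/mol, the span's greatest distance from the median; the margin takes up the spread of the shift: how near a continuum model comes to a real solvent is another matter; at 1.0 kcal/mol the margin is over half of the median's 1.4 kcal/mol: the rule says which way the barrier shifts rather than how far. Taking this step as the case, 32.0 kcal/mol plus 1.4 kcal/mol is 33.4 kcal/mol, and the calculation in the conductor-like model of acetonitrile has 33.6 kcal/mol; the gap, 0.2 kcal/mol, lies inside the margin; the barrier in the gas phase, left as it is, lies 1.6 kcal/mol from the value computed in the conductor-like model of acetonitrile.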